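In `C[CH2:7][OH:1].FC(F)(F)c1ccc(C[CH:2]=[O:5])cc1>>C[CH:7]=[O:1].FC(F)(F)c1ccc(C[CH2:2][OH:5])cc1`, C7 carries a methyl group, the oxygen O1 and the hydrogen H7, and O1 carries the hydrogen H1. In the other molecule, C2 is double-bonded to O5 and joined to a methylene group. That methylene group stands on a benzene ring, and the ring bears a trifluoromethyl group in the para position. Read from left to right, H7 passes from C7 to C2, and H1 passes from O1 to O5. The bonds H7-C7 and O1-H1 break, and the bonds H7-C2 and H1-O5 form. C7-O1 rises to a double bond, and C2-O5 drops to a single bond.

As drawn, from left to right, this step is an uncatalysed transfer of two hydrogens from an alcohol to a carbonyl group.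

The saddle point and the minima on both sides were optimised at B3LYP-D3(BJ)/def2-SVP, and every other level is a single point on those geometries. How high is the barrier at the level of the geometry? What does each other level give for this saddle point? How far does each of those numbers stand from the first?

The level is B3LYP-D3(BJ)/def2-SVP in the gas phase, the energies are given in electronic energy and a barrier is counted from the separated molecules, unless something else is named. For the step as drawn, the calculation gives a barrier that comes to 17.2 kcal/mol in electronic energy above the separated molecules at B3LYP-D3(BJ)/def2-SVP in the gas phase. Taking away the dispersion term, the same geometries give a barrier that comes to 23.3 kcal/mol in electronic energy above the separated molecules at B3LYP/def2-SVP//B3LYP-D3(BJ)/def2-SVP in the gas phase. Next in the series stands a barrier that comes to 25.1 kcal/mol in electronic energy above the separated molecules at M06-2X/def2-TZVP//B3LYP-D3(BJ)/def2-SVP in the gas phase. Two further levels share one functional and differ in basis set. The first of them yields a barrier that comes to 20.9 kcal/mol in electronic energy above the separated molecules at ωB97X-D/def2-SVP//B3LYP-D3(BJ)/def2-SVP in the gas phase. The second yields a barrier that comes to 25.2 kcal/mol in electronic energy above the separated molecules at ωB97X-D/def2-TZVP//B3LYP-D3(BJ)/def2-SVP in the gas phase.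

What do these levels say of the two ends of the step? The level of the geometry yields a reaction energy of -3.0 kcal/mol in electronic energy between the separate, relaxed molecules of the two sides at B3LYP-D3(BJ)/def2-SVP in the gas phase. Taking away the dispersion term leaves a reaction energy of -2.3 kcal/mol in electronic energy between the separate, relaxed molecules of the two sides at B3LYP/def2-SVP//B3LYP-D3(BJ)/def2-SVP in the gas phase. The next level in the series gives a reaction energy of -3.1 kcal/mol in electronic energy between the separate, relaxed molecules of the two sides at M06-2X/def2-TZVP//B3LYP-D3(BJ)/def2-SVP in the gas phase. The remaining two levels give a reaction energy of -3.1 kcal/mol in electronic energy between the separate, relaxed molecules of the two sides at ωB97X-D/def2-SVP//B3LYP-D3(BJ)/def2-SVP in the gas phase and a reaction energy of -3.1 kcal/mol in electronic energy between the separate, relaxed molecules of the two sides at ωB97X-D/def2-TZVP//B3LYP-D3(BJ)/def2-SVP in the gas phase.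

Each barrier can now be read against the level of the geometry. The dispersion term belongs to that level, and its effect on this saddle point has a number of its own. At B3LYP-D3(BJ)/def2-SVP, in electronic energy, the D3(BJ) dispersion term lowers the barrier, counted from the separated molecules, by 6.1 kcal/mol. The next comparison changes both functional and basis set. From B3LYP-D3(BJ)/def2-SVP to M06-2X/def2-TZVP//B3LYP-D3(BJ)/def2-SVP the barrier, counted from the separated molecules, rises by 7.9 kcal/mol; both barriers are in electronic energy in the gas phase. The third comparison changes the functional and keeps the basis set. From B3LYP-D3(BJ)/def2-SVP to ωB97X-D/def2-SVP//B3LYP-D3(BJ)/def2-SVP the barrier, counted from the separated molecules, rises by 3.7 kcal/mol; both barriers are in electronic energy in the gas phase. The last comparison keeps that new functional and changes the basis set as well. From B3LYP-D3(BJ)/def2-SVP to ωB97X-D/def2-TZVP//B3LYP-D3(BJ)/def2-SVP the barrier, counted from the separated molecules, rises by 8.0 kcal/mol; both barriers are in electronic energy in the gas phase.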